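`CO[c:6]1[cH:3][cH:2]o[cH:8]1.CCOC[CH:9]=[O:5]`

Two bonds have to form, C2-C9 and C8-O5, and none has to break. The step I am reading is `CO[c:6]1[cH:3][cH:2]o[cH:8]1.CCOC[CH:9]=[O:5]>>CCOC[C@@H:9]1[C@H:2]2O[C@H:8]([C:6](OC)=[CH:3]2)[O:5]1`. As drawn, from left to right, this step is a hetero-Diels-Alder reaction of a diene with a heterodienophile.

Now the atoms. C2 and C8 are the two carbons attached to the oxygen of the five-membered ring. C6 carries the methoxy group. C9 is the aldehyde carbon, with the ethoxymethyl chain on it, and O5 is its oxygen. So the aldehyde carbon goes to C2 and the aldehyde oxygen goes to C8.

Next, the drawn double bonds. C9-O5 drops to a single bond. C2-C3 drops to a single bond. C6-C8 drops to a single bond. C3-C6 rises to a double bond. Three bridges then join C2 and C8 in the product: the ring oxygen, C3-C6 and C9-O5. The transition state is endo, and at the saddle point the reacting atoms form a ring of six atoms.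

I fix the structures now. The saddle point and the minima on both sides were optimised at B3LYP-D3(BJ)/def2-SVP. Every other level here is a single point on those structures. How high is the barrier at each level? What is the reaction energy at each? How far does each single-point level stand from the geometry's own level?

What follows is electronic energy at B3LYP-D3(BJ)/def2-SVP in the gas phase, with each barrier counted from the separated molecules, wherever nothing else is named. I start at the geometry's own level, where the calculation finds a 20.1 kcal/mol barrier at B3LYP-D3(BJ)/def2-SVP in the gas phase, in electronic energy, above the separated molecules. The first single point gives a 19.7 kcal/mol barrier at M06-2X/6-31G(d)//B3LYP-D3(BJ)/def2-SVP in the gas phase, in electronic energy, above the separated molecules. The second single point yields a 23.6 kcal/mol barrier at ωB97X-D/6-311+G(d,p)//B3LYP-D3(BJ)/def2-SVP in the gas phase, in electronic energy, above the separated molecules.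

Now the two sides of the step, the separate molecules against the bridged product. I keep the same order of levels. The geometry's own level puts the step at a reaction energy of -0.9 kcal/mol at B3LYP-D3(BJ)/def2-SVP in the gas phase, in electronic energy, between the separate, relaxed molecules of the two sides. The first single point gives a reaction energy of -8.4 kcal/mol at M06-2X/6-31G(d)//B3LYP-D3(BJ)/def2-SVP in the gas phase, in electronic energy, between the separate, relaxed molecules of the two sides. The second yields a reaction energy of -2.4 kcal/mol at ωB97X-D/6-311+G(d,p)//B3LYP-D3(BJ)/def2-SVP in the gas phase, in electronic energy, between the separate, relaxed molecules of the two sides.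

Back to the barrier, one single point at a time, in that same order. Going from B3LYP-D3(BJ)/def2-SVP to M06-2X/6-31G(d)//B3LYP-D3(BJ)/def2-SVP, in electronic energy in the gas phase, moves the barrier, counted from the separated molecules, by 0.4 kcal/mol: the two values count as about the same. Going from B3LYP-D3(BJ)/def2-SVP to ωB97X-D/6-311+G(d,p)//B3LYP-D3(BJ)/def2-SVP, in electronic energy in the gas phase, raises the barrier, counted from the separated molecules, by 3.5 kcal/mol.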